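In `CO[C:8]1=[N:3][C@@H:9](c2ccc(C(C)=O)cc2)[CH2:4]1>>CO[C:8](/[N:3]=[CH:9]/c1ccc(C(C)=O)cc1)=[CH2:4]` the bond that has to break is C4-C9; C4-C8 and N3-C9 each rise to a double bond, and C8-N3 drops to a single bond. The step drawn here, read from left to right, is a four-electron ring opening of a 1-azetine. The reactant, `CO[C:8]1=[N:3][C@@H:9](c2ccc(C(C)=O)cc2)[CH2:4]1`, is a neutral four-membered ring of three carbon atoms and one nitrogen atom, and the ring runs through C8, N3, C9 and C4. Its one ring double bond is C8-N3. C8 bears a methoxy group and has N3 and C4 as its ring neighbours. N3 carries no hydrogen atom and no substituent outside the ring; its two neighbours are C8 and C9. C4 is a methylene group with two hydrogen atoms, and it stands between C8 and C9. C9 is the one stereocentre of the reactant: it bears one hydrogen atom and a phenyl ring, and that phenyl ring carries an acetyl group in the para position. The methoxy group and the acetyl group stand outside the four ring atoms, and none of their bonds is on the list of bonds that change. Opened at C4-C9, the ring gives `[CH2:4]=[C:8](/[N:3]=[CH:9]/c1ccc(C(C)=O)cc1)OC`, an open chain with the new double bonds C4-C8 and N3-C9. C4 is now a terminal methylene end, C8 bears the methoxy group on that double bond, N3 is the link between C8 and C9, and C9 bears one hydrogen atom and the acetyl-substituted phenyl ring and is no longer a stereocentre. Counted from the reactant at its lowest located minimum: electronic energies, gas phase, geometries from B3LYP-D3(BJ)/def2-SVP throughout. From B3LYP-D3(BJ)/def2-SVP to B3LYP-D3(BJ)/def2-TZVP this step's barrier goes from 29.0 kcal/mol to 27.9 kcal/mol: by -1.1 kcal/mol. The 328 steps of its class computed alike show -1.3 kcal/mol in the median for that change, eight of ten between -1.7 kcal/mol and -0.7 kcal/mol: this step lies inside that span. For a next step of this class computed alike: add the class's median to the barrier at B3LYP-D3(BJ)/def2-SVP and allow for 0.6 kcal/mol: so near the sum came to the barrier at B3LYP-D3(BJ)/def2-TZVP in eight of ten or more of these steps. Tried on this step: 27.7 kcal/mol expected, 27.9 kcal/mol found at B3LYP-D3(BJ)/def2-TZVP: off by 0.2 kcal/mol, inside the allowance.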